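`F[C:6]([CH:8]=[CH2:7])=[CH2:2].O=C1C=C(Br)C(=O)[CH:3]=[CH:5]1`

What can be said before any number is known? On seeing the two structures, the forecaster thought of a ring closure in which a four-carbon unit meets a two-carbon unit in a single event. The forecaster reasoned that the ring with the two carbonyl groups should pull electrons toward itself, and it reasoned that the bromine would add to that pull. The forecaster argued that the fluorine should make C2 the readier end of its chain, and it thought that C3 would be the readier carbon on the other side. From this it expected C2-C3 to be the shorter of the two new contacts at the saddle point. For the barrier, the forecaster reasoned that the arrangement at hand should cost something extra, and it expected a further charge for joining two free molecules into one. The forecaster judged that the new contacts would still be long at the top of the path, so that the transition state should be early.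

Before checking any of this, the names have to be fixed: partner A is `[CH2:7]=[CH:8][C:6](=[CH2:2])F`, which bears C2, C6, C7 and C8, and partner B is `O=C1[CH:5]=[CH:3]C(=O)C(Br)=C1`, which bears C3 and C5. As drawn, C7-C5 forms and C2-C3 forms, and with C8 and C6 the reacting atoms make a ring of six atoms at the transition state, in the exo arrangement.

What must be known about the geometry is how near the carbon pairs have come at the saddle point. The optimised structure has a C7-C5 distance of 2.26 Å at the transition state. On this contact, the forecast of 2.32 Å for C7-C5 is 0.06 Å longer than the calculated value and counts as a hit. And the other pair? There the structure shows a C2-C3 distance of 2.24 Å. The forecast of 2.20 Å for C2-C3 is 0.04 Å shorter than the calculated value and counts as a hit. Set side by side, C7-C5 at the transition state, 2.26 Å, and C2-C3, 2.24 Å, are about the same.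

A distance alone does not tell how much of a bond exists, and a measure of bonding has to be agreed upon. Here bond orders are Wiberg bond orders in the IAO basis and charges are IAO charges, at B3LYP-D3(BJ)/def2-SVP. By that measure C7-C5 stands at 34% of its change in bond order at the transition state, and C2-C3 stands at 36% of its change in bond order. Does the motion across the saddle point belong to one contact or to both? The structure has a single imaginary frequency of 448i cm-1, and of the stretching of the two forming bonds in the imaginary mode, C7-C5 makes up 50%. The calculation also finds a synchronicity of 0.98 at the transition state.

Does charge pass between the molecules on the way up? In the calculation partner A has given up 0.17 e of charge at the transition state. The frontier orbitals can be asked which pairing lies closer: the gap from the HOMO of partner B to the LUMO of partner A at B3LYP-D3(BJ)/def2-SVP, 6.4 eV, is larger than the gap from the HOMO of partner A to the LUMO of partner B at B3LYP-D3(BJ)/def2-SVP, 2.8 eV.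

With the bond orders known, where on the path does the saddle point lie? As to its position, the blind forecast that the transition state would be early holds: this is an early transition state.

What remains is the height, and a height needs a convention. Throughout, barriers are counted from the separated molecules; unless something else is named they are given in free energy (harmonic, 1 M), in the gas phase, at ωB97M-V/def2-TZVP//B3LYP-D3(BJ)/def2-SVP. What does it cost to bend each molecule into shape, and what comes back from their contact? The accounting is this: the 20.6 kcal/mol of electronic energy to distort partner A, the 9.4 kcal/mol of electronic energy to distort partner B and the electronic interaction energy of -19.3 kcal/mol between them add up to the barrier of 10.7 kcal/mol in electronic energy above the separated molecules at B3LYP-D3(BJ)/def2-SVP in the gas phase. Of the two costs, the electronic distortion energy of partner A at B3LYP-D3(BJ)/def2-SVP in the gas phase, 20.6 kcal/mol, is larger than that of partner B, 9.4 kcal/mol. The far side of the path also has to be known, and the computed result is a reaction energy of -28.0 kcal/mol in free energy (harmonic, 1 M) between the separate, relaxed molecules of the two sides at ωB97M-V/def2-TZVP//B3LYP-D3(BJ)/def2-SVP in the gas phase. How high, finally, is the climb in the quantity that was asked for? The calculation gives a 29.9 kcal/mol barrier in free energy (harmonic, 1 M) above the separated molecules at ωB97M-V/def2-TZVP//B3LYP-D3(BJ)/def2-SVP in the gas phase. For the height, the blind forecast of 24.0 kcal/mol for the barrier in free energy (harmonic, 1 M) above the separated molecules at ωB97M-V/def2-TZVP//B3LYP-D3(BJ)/def2-SVP in the gas phase lies 5.9 kcal/mol under the calculated value.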